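Where on its path does the saddle point of this step lie, and how does that stand among the steps of its class?

Start from the drawing, and read off what sits on and next to the reacting atoms: `COC(=O)[C:9]1=[C:4](OC)[N:7](C)[C:6](=[O:3])[C:10]1=[O:2]>>COC(=O)[C:9](/[C:4](OC)=[N:7]/C)=[C:10]=[O:2].[C-:6]#[O+:3]`. As drawn, from left to right, this step is a loss of carbon monoxide from a pyrrole-2,3-dione to an imidoylketene.

Take the reactant ring. It has five atoms, and going round it you meet C9, C4, N7, C6 and C10. C9 and C4 are joined by a double bond. C9 carries the ester group, and C4 carries a methoxy group. N7 carries a methyl group. C6 and C10 are neighbours in the ring, and each is a carbonyl carbon: O3 sits on C6, and O2 sits on C10. Look closely at C6. It has three partners as drawn: N7 on one side, C10 on the other, and O3.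

Now go through the changes, one bond at a time. Two bonds break, N7-C6 and C6-C10, and no bond forms between atoms that were apart in the reactant. Both breaking bonds end at C6, so C6 leaves the ring with O3 as its sole partner. That pair is the carbon monoxide on the right of the arrow, and C6-O3 rises to a triple bond. As drawn, this small molecule has a formal minus charge on C6 and a formal plus charge on O3.

What remains is an open chain running from N7 through C4 and C9 to C10. N7-C4 rises to a double bond, and N7 keeps its methyl group. C9-C4 drops to a single bond. C10-C9 rises to a double bond, and C10 keeps O2, so C9, C10 and O2 make up the ketene unit. The ester group stays on C9, and the methoxy group stays on C4.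

So the drawing offers two breaking bonds at one carbon, plus three bonds in the chain whose drawn order changes. Your question concerns the two breaking bonds, N7-C6 and C6-C10, both single bonds in the reactant. The drawing gives the two ends of the path and nothing on the point between them.

At B3LYP-D3(BJ)/def2-SVP in the gas phase: electronic energies, counted from the minimum at the reactant end of the path; a bond's progress is the share made of its change in Wiberg bond order between the path's two ends. The barrier comes to 46.6 kcal/mol, the reaction energy to +37.7 kcal/mol. The saddle point in numbers: N7-C6 2.12 Å (bond order 0.29) and C6-C10 2.26 Å (bond order 0.24). 73%: so far, on the mean, the two breaking bonds have come at the saddle point; over 49 steps of the class, computed alike, the median is 75%, and the middle eight tenths run from 71% to 78%: this step lies inside that span. Up to a reaction energy of +39.7 kcal/mol, their median, these steps make up the less uphill half, with saddle points at a median of 73%; the other half at 75%: in this class the bonds have come less far at the saddle points of the less uphill steps; this step is of the less uphill half. Its class beside two others computed alike, in the order of their median reaction energies; each gives that median and the median of how far the bonds have come at the saddle points: 67 steps of the kind a diimide reduction of an alkyne: -89.5 kcal/mol, 15%; 195 steps of the kind a rearrangement of an isocyanide to a nitrile: -19.3 kcal/mol, 61%; this step's own class, 49 steps: +39.7 kcal/mol, 75%. This step's reaction energy is better taken from ωB97M-V/def2-TZVP, which on the same geometries gives +28.0 kcal/mol. At ωB97M-V/def2-TZVP the median reaction energy for this step's class would be about +31 kcal/mol in place of +39.7 kcal/mol.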